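In `C[SiH:5](C)[C:3](c1ccccc1)=[O:6]>>C[SiH:5](C)[O:6][C:3]c1ccccc1`, Si5-O6 has to form and Si5-C3 has to break. The silicon atom Si5 is drawn with two methyl groups and a hydrogen on both sides of the arrow. On the left, C3 carries the phenyl ring, the silicon and a double bond to O6. On the right, C3 holds the phenyl ring and O6 and nothing else, O6 bridges C3 and Si5, and C3-O6 drops to a single bond. As drawn, from left to right, this step is a 1,2-shift of silicon from carbon to oxygen in an acylsilane.

The saddle point between these two structures and the minima on both sides were optimised at B3LYP-D3(BJ)/def2-SVP. Each further level in this discussion is a single point on those geometries. Several questions are open. How high is the saddle point at the geometry's own level? What do the further levels give for it? How far does the number differ from level to level, and what do these levels give for the energy of the right-hand structure relative to the left-hand one?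

For what comes next, unless something else is named, an energy here is an electronic energy at B3LYP-D3(BJ)/def2-SVP in the gas phase, and a barrier is counted from the reactant at its lowest located minimum. The path from the left-hand structure to the saddle point carries a barrier of 36.0 kcal/mol at B3LYP-D3(BJ)/def2-SVP in the gas phase, in electronic energy, above the reactant at its lowest located minimum. Among the single points, the calculation returns a barrier of 33.7 kcal/mol at B3LYP-D3(BJ)/6-31G(d)//B3LYP-D3(BJ)/def2-SVP in the gas phase, in electronic energy, above the reactant at its lowest located minimum. Alongside it stands a barrier of 32.3 kcal/mol at B3LYP-D3(BJ)/def2-TZVP//B3LYP-D3(BJ)/def2-SVP in the gas phase, in electronic energy, above the reactant at its lowest located minimum. Two levels remain, and one of them brings a barrier of 31.3 kcal/mol at M06-2X/6-31G(d)//B3LYP-D3(BJ)/def2-SVP in the gas phase, in electronic energy, above the reactant at its lowest located minimum. The remaining single point gives a barrier of 33.3 kcal/mol at M06-2X/6-311+G(d,p)//B3LYP-D3(BJ)/def2-SVP in the gas phase, in electronic energy, above the reactant at its lowest located minimum.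

Now the right-hand structure. For the step as a whole, the optimised minima have a reaction energy of 30.7 kcal/mol at B3LYP-D3(BJ)/def2-SVP in the gas phase, in electronic energy, between the reactant and the product, each at its lowest located minimum. In the same sequence of single points comes a reaction energy of 30.2 kcal/mol at B3LYP-D3(BJ)/6-31G(d)//B3LYP-D3(BJ)/def2-SVP in the gas phase, in electronic energy, between the reactant and the product, each at its lowest located minimum. Next stands a reaction energy of 27.0 kcal/mol at B3LYP-D3(BJ)/def2-TZVP//B3LYP-D3(BJ)/def2-SVP in the gas phase, in electronic energy, between the reactant and the product, each at its lowest located minimum. The series continues with a reaction energy of 27.2 kcal/mol at M06-2X/6-31G(d)//B3LYP-D3(BJ)/def2-SVP in the gas phase, in electronic energy, between the reactant and the product, each at its lowest located minimum. It closes with a reaction energy of 26.3 kcal/mol at M06-2X/6-311+G(d,p)//B3LYP-D3(BJ)/def2-SVP in the gas phase, in electronic energy, between the reactant and the product, each at its lowest located minimum.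

One question is left: how far does each single point differ, for the barrier, from the geometry's own level? The order of levels stays as before. Opening the series, going from B3LYP-D3(BJ)/def2-SVP to B3LYP-D3(BJ)/6-31G(d)//B3LYP-D3(BJ)/def2-SVP, in electronic energy in the gas phase, lowers the barrier, counted from the reactant at its lowest located minimum, by 2.3 kcal/mol. Second, going from B3LYP-D3(BJ)/def2-SVP to B3LYP-D3(BJ)/def2-TZVP//B3LYP-D3(BJ)/def2-SVP, in electronic energy in the gas phase, lowers the barrier, counted from the reactant at its lowest located minimum, by 3.7 kcal/mol. Third, going from B3LYP-D3(BJ)/def2-SVP to M06-2X/6-31G(d)//B3LYP-D3(BJ)/def2-SVP, in electronic energy in the gas phase, lowers the barrier, counted from the reactant at its lowest located minimum, by 4.7 kcal/mol. Closing the series, going from B3LYP-D3(BJ)/def2-SVP to M06-2X/6-311+G(d,p)//B3LYP-D3(BJ)/def2-SVP, in electronic energy in the gas phase, lowers the barrier, counted from the reactant at its lowest located minimum, by 2.7 kcal/mol.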